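`Clc1cccc([N:1]=[N+:9]=[N-:7])c1.C[C:8]#[C:6]c1ccoc1`

Start with the groups on the reacting atoms. In the azide, N1 carries a chlorophenyl ring, and N7 is the free end of the chain N1, N9, N7. In the alkyne, C8 carries a methyl group and C6 carries a furan ring. Here is the reaction as drawn: `Clc1cccc([N:1]=[N+:9]=[N-:7])c1.C[C:8]#[C:6]c1ccoc1>>C[c:8]1[n:1](-c2cccc(Cl)c2)[n:9][n:7][c:6]1-c1ccoc1`. The step drawn here, read from left to right, is a 1,3-dipolar cycloaddition of an azide to an alkyne. Two bonds form, N1-C8 and N7-C6, and the product holds a five-membered ring of C8, N1, N9, N7 and C6.

What barrier would you guess from these structures? The forecaster reasoned that neither the methyl group nor the furan ring would act as a strong electron acceptor. It reasoned that the gap between the frontier orbitals would be ordinary. The methyl group beside the aryl ring should add a small penalty. The forecaster expected a barrier typical of uncatalysed azide additions to internal alkynes. It expected the reaction to release energy because two pi bonds would be traded for two sigma bonds.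

So how high is the barrier? Fix the convention now: unless the sentence names something else, read every energy as electronic energy at ωB97M-V/def2-TZVP on geometries from B3LYP-D3(BJ)/def2-SVP in the gas phase and every barrier as measured from the separated molecules. For this saddle point the calculation arrives at a barrier that comes to 21.3 kcal/mol above the separated molecules, in electronic energy at ωB97M-V/def2-TZVP//B3LYP-D3(BJ)/def2-SVP in the gas phase. The blind forecast of 25.0 kcal/mol for the barrier in electronic energy above the separated molecules at ωB97M-V/def2-TZVP//B3LYP-D3(BJ)/def2-SVP in the gas phase proved 3.7 kcal/mol too high.

What happens as you change the kind of energy? Zero-point energy is the energy of vibration that a molecule keeps even in its lowest state. With it included, the saddle point stands at a barrier that comes to 22.1 kcal/mol above the separated molecules, in electronic energy with zero-point energy at ωB97M-V/def2-TZVP//B3LYP-D3(BJ)/def2-SVP in the gas phase. Next in line is enthalpy, with a barrier that comes to 21.7 kcal/mol above the separated molecules, in enthalpy at ωB97M-V/def2-TZVP//B3LYP-D3(BJ)/def2-SVP in the gas phase. Free energy comes next: going from electronic energy to free energy (harmonic, 1 atm) at B3LYP-D3(BJ)/def2-SVP in the gas phase raises the barrier, counted from the separated molecules, by 14.1 kcal/mol. On that footing you read a barrier that comes to 35.4 kcal/mol above the separated molecules, in free energy (harmonic, 1 atm) at ωB97M-V/def2-TZVP//B3LYP-D3(BJ)/def2-SVP in the gas phase. Treat the low modes after Grimme and you reach a barrier that comes to 36.4 kcal/mol above the separated molecules, in free energy (low modes after Grimme, 1 atm) at ωB97M-V/def2-TZVP//B3LYP-D3(BJ)/def2-SVP in the gas phase. Now swap the standard state, and the harmonic treatment gives a barrier that comes to 33.6 kcal/mol above the separated molecules, in free energy (harmonic, 1 M) at ωB97M-V/def2-TZVP//B3LYP-D3(BJ)/def2-SVP in the gas phase. The Grimme treatment then gives a barrier that comes to 34.6 kcal/mol above the separated molecules, in free energy (low modes after Grimme, 1 M) at ωB97M-V/def2-TZVP//B3LYP-D3(BJ)/def2-SVP in the gas phase.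

From where do you count? Move the zero to the other starting point and the calculation arrives at a barrier that comes to 27.6 kcal/mol above the complex of the two partners, in electronic energy at ωB97M-V/def2-TZVP//B3LYP-D3(BJ)/def2-SVP in the gas phase. The same zero in free energy gives a barrier that comes to 29.7 kcal/mol above the complex of the two partners, in free energy (low modes after Grimme, 1 atm) at ωB97M-V/def2-TZVP//B3LYP-D3(BJ)/def2-SVP in the gas phase.

How far apart do the two zeros lie? Counted from the complex of the two partners the barrier in electronic energy at B3LYP-D3(BJ)/def2-SVP in the gas phase is 8.0 kcal/mol higher than counted from the separated molecules. Keep basis-set superposition in mind: with a double-zeta basis, partners that sit close use each other's basis functions, so the complex and the saddle point both come out a few kcal/mol too low relative to the separated molecules.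

Where does the step lead?

The step has a reaction energy that comes to -70.2 kcal/mol between the separate, relaxed molecules of the two sides, in electronic energy at ωB97M-V/def2-TZVP//B3LYP-D3(BJ)/def2-SVP in the gas phase. The blind forecast of -60.0 kcal/mol for the reaction energy in electronic energy between the separate, relaxed molecules of the two sides at ωB97M-V/def2-TZVP//B3LYP-D3(BJ)/def2-SVP in the gas phase proved 10.2 kcal/mol too high. The path has a reaction energy that comes to -63.9 kcal/mol between the minima at the two ends of the path, in electronic energy at ωB97M-V/def2-TZVP//B3LYP-D3(BJ)/def2-SVP in the gas phase. The geometry level has a reaction energy that comes to -60.6 kcal/mol between the minima at the two ends of the path, in electronic energy at B3LYP-D3(BJ)/def2-SVP in the gas phase.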